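In `C[N:4]=[N+:1]=[N-:9].C/[CH:2]=[CH:6]\C1CCC1>>C[N:4]1[N:1]=[N:9][C@H:6](C2CCC2)[C@@H:2]1C`, a methyl group sits on N4 at one end of the azide chain, while N9 at the other end carries no substituent. N1 stands between them with the formal positive charge, and N9 bears the formal negative charge. On the alkene, C2 carries a methyl group and C6 a cyclobutyl ring, and each of these two carbons keeps one hydrogen.

The step drawn here, read from left to right, is a 1,3-dipolar cycloaddition of an azide to an alkene.

Which bonds change? The drawing pairs the methyl-bearing N4 with the methyl-bearing C2, and N9 with the cyclobutyl-bearing C6. Two bonds form, N4-C2 and N9-C6, while N4-N1 and C2-C6 each drop to a single bond. At the transition state the five atoms N4, N1, N9, C6 and C2 form a ring.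

How high is the climb to that saddle point? Unless the sentence names something else, read every energy as electronic energy at ωB97M-V/def2-TZVP on geometries from B3LYP-D3(BJ)/def2-SVP in the gas phase and every barrier as measured from the separated molecules. The calculation gives a 19.9 kcal/mol barrier at ωB97M-V/def2-TZVP//B3LYP-D3(BJ)/def2-SVP in the gas phase, in electronic energy, above the separated molecules.

From where else can the climb be counted? The two partners also form a complex, and this minimum at the reactant end of the path is a starting point of its own. The same saddle point then carries a 24.0 kcal/mol barrier at ωB97M-V/def2-TZVP//B3LYP-D3(BJ)/def2-SVP in the gas phase, in electronic energy, above the complex of the two partners. Counted from the complex of the two partners the barrier in electronic energy at B3LYP-D3(BJ)/def2-SVP in the gas phase is 5.5 kcal/mol higher than counted from the separated molecules. The depth of the complex is no sharp number here: in a double-zeta basis close partners borrow each other's basis functions, and that lowers both the complex and the transition state by a few kcal/mol against the separated molecules.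

What happens to the barrier when the structures stay as they are and the energies alone are taken anew? Keeping the structures of the saddle point and of the minima on both sides as B3LYP-D3(BJ)/def2-SVP gave them, the barrier in electronic energy above the separated molecules in the gas phase is 13.8 kcal/mol at B3LYP-D3(BJ)/def2-SVP, 12.9 kcal/mol at B3LYP-D3(BJ)/6-31G(d), 18.6 kcal/mol at M06-2X/6-311+G(d,p), 22.0 kcal/mol at ωB97X-D/def2-TZVP and 19.9 kcal/mol at ωB97M-V/def2-TZVP.

How far does each of these values lie from the one on which the geometries rest? Three comparisons settle this. In the first, set against B3LYP-D3(BJ)/def2-SVP, B3LYP-D3(BJ)/6-31G(d)//B3LYP-D3(BJ)/def2-SVP moves the barrier, counted from the separated molecules, by 0.9 kcal/mol: the two values count as about the same; both barriers are in electronic energy in the gas phase. In the second, set against B3LYP-D3(BJ)/def2-SVP, M06-2X/6-311+G(d,p)//B3LYP-D3(BJ)/def2-SVP raises the barrier, counted from the separated molecules, by 4.8 kcal/mol; both barriers are in electronic energy in the gas phase. In the third, set against B3LYP-D3(BJ)/def2-SVP, ωB97X-D/def2-TZVP//B3LYP-D3(BJ)/def2-SVP raises the barrier, counted from the separated molecules, by 8.2 kcal/mol; both barriers are in electronic energy in the gas phase.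

Where does the step lead? It leads to `C[N:4]1[N:1]=[N:9][C@H:6](C2CCC2)[C@@H:2]1C`, whose ring holds N4, N1, N9, C6 and C2, with a double bond joining N1 to N9. The path ends with a reaction energy of -23.5 kcal/mol at B3LYP-D3(BJ)/def2-SVP in the gas phase, in electronic energy, between the minima at the two ends of the path. The step carries a reaction energy of -28.7 kcal/mol at ωB97M-V/def2-TZVP//B3LYP-D3(BJ)/def2-SVP in the gas phase, in electronic energy, between the minima at the two ends of the path.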